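The bonds to watch in `c1(N)nc[n:2]c2n(O[C@H]3[C@@H]([C@H](O)[C@@H](CO)O3)O)cc(C#N)c21.C=C[CH2:9][Br:5]>>c12c(nc[n+:2](c2n(O[C@H]2[C@@H]([C@@H]([C@H](O2)CO)O)O)cc1C#N)[CH2:9]C=C)N.[Br-:5]` are N2-C9, which forms, and C9-Br5, which breaks. As drawn, the step is a substitution of halide by the ring nitrogen of a pyridine-type heteroarene. In the reactants N2 is a ring nitrogen with no substituent, and C9 is the methylene carbon of the allyl bromide that holds the bromine. In the product N2 carries the allyl group and a formal positive charge, and the bromine stands alone as bromide.

Anyone planning this step wants one figure for how hard it is, but one saddle point carries several honest figures. What is the barrier? Which kind of energy is behind the figure? From where is it counted?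

Before any figure, numbers mean gas-phase electronic energy, counted from the separate molecules, unless said otherwise. Energies and structures were obtained with OrbMol v2 (a neural network potential). Read that way, the step has a 19.5 kcal/mol barrier above the isolated molecules, in electronic energy. The barrier belongs to one starting conformer.

Low modes are treated after Grimme here: each vibration gets an entropy between that of a harmonic oscillator and that of a free rotor, the softer the vibration the closer to the rotor, while zero-point energy and enthalpy stay harmonic. On the scale of free energy (low modes treated after Grimme, 298 K, 1 atm), the barrier counted from the isolated molecules lies 14.3 kcal/mol above its value in electronic energy. The step then carries a 33.8 kcal/mol barrier above the separated molecules, in free energy.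

With two partners there are two places to count from: the molecules apart, or the two partners held together as one unit. The second choice gives the step a 26.6 kcal/mol barrier above the partners' complex, in electronic energy. From the two partners' complex the electronic barrier is 7.1 kcal/mol higher than from the separate molecules. In free energy the same saddle point carries a 27.9 kcal/mol barrier above the two partners' complex, in free energy. The potential approximates ωB97M-V/def2-TZVPD.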